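Each reacting atom of this step carries groups that can be read straight off the drawing: `[F:1][C:4][F:8].O=[N+]([O-])c1cccc([C:6]#[C:3]c2ccccc2)c1>>O=[N+]([O-])c1cccc([C:6]2=[C:3](c3ccccc3)[C@:4]2([F:1])[F:8])c1`.

What sits on the carbene carbon? C4 has two neighbours on the left of the arrow, the fluorine atoms F1 and F8, and it carries no hydrogen and no carbon group.

What sits on the alkyne? A triple bond joins C6 and C3, and neither atom bears a hydrogen. C3 carries a plain phenyl ring with no substituent. C6 carries a second benzene ring, and this ring has a nitro group at the meta position, counted from the ring carbon bonded to C6. The nitro group therefore stands on the ring and on neither alkyne carbon. As drawn, its nitrogen has a formal positive charge and one of its oxygens a formal negative charge, and the molecule as a whole is neutral.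

As drawn, from left to right, this step is an addition of a singlet carbene to an alkyne (a cyclopropene forms).

Which bonds change? Two bonds form and none breaks. C4-C6 forms, joining the carbene carbon to the alkyne carbon with the nitro-bearing ring. C4-C3 forms in the same step, joining the carbene carbon to the alkyne carbon with the phenyl ring. C6-C3 drops to a double bond.

What does the product look like? It holds a three-membered all-carbon ring with one double bond in it. The ring atoms are C3, C4 and C6, and the double bond is C6-C3.

Where do the groups end up? F1 and F8 both stay on C4 in the product, which makes C4 the saturated ring atom, with four neighbours as drawn: two fluorines and two ring carbons. C3 keeps its phenyl ring and C6 keeps its nitro-bearing ring, each aryl group now on a ring carbon of the double bond. The nitro group appears the same on both sides of the arrow.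

How far a bond has come means the share that it has made of its change in Wiberg bond order between the path's two ends; energies are electronic, at B3LYP-D3(BJ)/def2-SVP, in the gas phase, counted from the complex of the two partners.

5.5 kcal/mol up to the saddle point, -52.5 kcal/mol from end to end of the path.

The saddle point in numbers: C4-C6 2.10 Å (bond order 0.32) and C4-C3 2.55 Å (bond order 0.21).

There the two forming bonds have come 25% of their way on the mean; in its class, 45 steps computed alike, the median is 26% and eight of ten lie between 18% and 31%: this step lies inside that span.

Of these steps the half with a reaction energy of -66.8 kcal/mol or under has its saddle points at a median of 26%, the other half at 24%: 2 points apart, the more downhill half the further along, but step by step the tie runs the other way (a correlation of +0.56 between reaction energy and progress): in this class the two halves do not part clearly; this step is of the less downhill half.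

Beside two other classes computed alike, from the most downhill on, each with its median reaction energy and the median of how far the bonds have come at its saddle points: this step's class, 45 steps: -66.8 kcal/mol, 26%; a Claisen-type [3,3]-sigmatropic rearrangement of an allyl vinyl or allyl aryl ether, sulfide or amine, 2,117 steps: -16.3 kcal/mol, 44%; a loss of dinitrogen from a 2,5-disubstituted tetrazole to a nitrile imine, 74 steps: +20.4 kcal/mol, 68%.

In this step's class the bonds have come within 8 points of the class's median in eight of ten or more of the steps: so much to allow for on a next step of the class.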